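`[CH2:7]=[O+:5][O-:1].COC[C:3](C)=[CH2:8]>>COC[C:3]1(C)[CH2:7][O:5][O:1][CH2:8]1`

`[CH2:7]=[O+:5][O-:1].C[C:3](c1ccccc1)=[CH2:8]>>C[C:3]1(c2ccccc2)[CH2:7][O:5][O:1][CH2:8]1`

One class holds both reactions shown: taken from left to right as drawn, either one is a 1,3-dipolar cycloaddition of a carbonyl oxide to an alkene.

One group on C3 separates the two reactions: the methoxymethyl member carries a methoxymethyl group there, and the phenyl member carries a phenyl group. The left-hand side of each reaction holds two molecules. One is the carbonyl oxide, a chain of C7, O5 and O1, with a double bond C7-O5, a positive charge on O5 and a negative charge on O1. The other is an alkene with a double bond C3-C8, in which C8 is a methylene end and C3 bears a methyl group and the group that is changed. The right-hand side of each reaction holds one molecule, an uncharged five-membered ring of C3, C7, O5, O1 and C8. Two bonds form: C7-C3 and O1-C8. C7-O5 drops to a single bond, and C3-C8 drops to a single bond. The changed group sits directly on C3, an atom whose bonds change: on an alkene carbon on the left-hand side, on a ring carbon on the right-hand side. The methoxymethyl group is joined to C3 through its methylene carbon, which carries the oxygen; the phenyl group is joined to C3 through one of its six ring carbons.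

Structures are not part of the comparison: reactants and products are the gas-phase ones in both media; either member's reaction energy is a difference between the separate, relaxed molecules of the two sides: right-hand side less left-hand side; lower means further towards the negative; at 1.0 kcal/mol or less apart, two reaction energies are too close to call; the four reaction energies are electronic energies, computed at B3LYP-D3(BJ)/def2-SVP.

For the reaction energy in the gas phase the calculation returns -67.7 kcal/mol for the methoxymethyl member and -63.3 kcal/mol for the phenyl member: a difference of 4.4 kcal/mol, and the methoxymethyl member lies lower.

In a conductor-like polarizable continuum model of toluene, -65.3 kcal/mol is computed as the reaction energy of the methoxymethyl member, -60.8 kcal/mol as that of the phenyl member: a difference of 4.5 kcal/mol, and the methoxymethyl member lies lower.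

The difference, the phenyl member's reaction energy less the methoxymethyl member's, is what a formal exchange would cost or give: the phenyl member's reaction forwards together with the methoxymethyl member's backwards.

The shifts from the gas phase to the conductor-like model of toluene are +2.4 kcal/mol (the methoxymethyl member) and +2.5 kcal/mol (the phenyl member); with its sign, the difference is +4.4 kcal/mol before and +4.5 kcal/mol after the change, 0.1 kcal/mol apart.

For this class the count runs over 196 pairs, which draw on 175 reactions: signs aside, the median is 2.3 kcal/mol for a reaction energy's shift and 0.3 kcal/mol for a difference's change, and 0.6 kcal/mol bounds the change in eight pairs out of ten; of 136 pairs with a lower member in the gas phase, that member is still the lower in the conductor-like model of toluene in 130, the other one in none, and the call is too close in 6; this pair is part of that count.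

Given a further pair from this class, take the difference as it stands in the gas phase and use that value in the conductor-like model of toluene: eight pairs out of ten stay within 0.6 kcal/mol; the lower member stays the lower in 130 of 136 pairs that can be ranked; for a single reaction energy the median shift is 2.3 kcal/mol, two times the difference's 0.3 kcal/mol or more; whether the continuum model is right in itself, these counts do not say.

The rule, applied to this pair, misses by 0.1 kcal/mol, within the 0.6 kcal/mol allowed; and the methoxymethyl member keeps the lower reaction energy from the gas phase to the conductor-like model of toluene.

How often such an estimate holds was counted on some computed cases of the class; for further cases it may hold less often.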